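How high is the barrier of the step `CO[C:5]1=[CH:9][C:1](=O)[C@H:7]1OC(C)(C)C>>CO/[C:5]([CH:9]=[C:1]=O)=[CH:7]\OC(C)(C)C`, and what does its transition state look like?

The forecaster pictured one concerted event with no intermediate, and it thought the barrier should be set by the stiffness of the ring and by how well the substituents ease the way to the new ketene and alkene. The drawn structures place those groups: C7 bears the tert-butoxy group, C5 bears the methoxy group, and C1 is the carbonyl carbon of the four-membered ring. C1-C7 breaks, C9-C5 drops to a single bond, and both C5-C7 and C1-C9 rise to double bonds, which leaves C1 as the central carbon of the ketene.

The forecaster expected the oxygen on C7 to rotate outward, where its lone pair should mix with the breaking bond and ease the opening. The methoxy group on C5 was thought to conjugate with the new double bond and with the forming ketene, and that should pull the transition state down as well. The forecaster argued that a unimolecular step should pay only a slight entropic price. The forecaster expected a barrier well below that of the bare ring. It also expected C1-C7 to be clearly stretched and still partly bonded at the transition state. The forecaster reasoned that a clearly downhill step with a bond only partly broken should place the transition state in the middle of the path.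

The step drawn here, read from left to right, is an electrocyclic ring opening of a cyclobutenone to a vinylketene.

Barriers are counted from the minimum at the reactant end of the path; unless something else is named they are given in free energy (low modes after Grimme, 1 atm), in the gas phase, at ωB97M-V/def2-TZVP//B3LYP-D3(BJ)/def2-SVP. The calculation gives a barrier of 21.6 kcal/mol in free energy (low modes after Grimme, 1 atm) above the minimum at the reactant end of the path at ωB97M-V/def2-TZVP//B3LYP-D3(BJ)/def2-SVP in the gas phase. The blind forecast of 24.0 kcal/mol for the barrier in free energy (low modes after Grimme, 1 atm) above the minimum at the reactant end of the path at ωB97M-V/def2-TZVP//B3LYP-D3(BJ)/def2-SVP in the gas phase was 2.4 kcal/mol too high. The step as a whole comes with a reaction energy in free energy (low modes after Grimme, 1 atm) between the minima at the two ends of the path at ωB97M-V/def2-TZVP//B3LYP-D3(BJ)/def2-SVP in the gas phase that comes to 4.0 kcal/mol. The forecaster's guess of a clearly downhill step does not hold at this level: between these minima the step is uphill.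

Turning to the breaking bond, the optimised structures show C1-C7 at 1.58 Å at the reactant end of the path and C1-C7 at 2.15 Å at the transition state. The forecast of 2.15 Å for C1-C7 was exactly right, which counts as a hit.

The charges are IAO charges and the bond orders are of Wiberg's kind, in the IAO basis, at B3LYP-D3(BJ)/def2-SVP. The computed charges give C1 with a charge of 0.34 e at the reactant end of the path and C1 with a charge of 0.37 e at the transition state. At the other end of the breaking bond the calculation has C7 with a charge of 0.01 e at the reactant end of the path and C7 with a charge of -0.08 e at the transition state.

How far have the bonds come at the transition state? The ring bond and the ketene bond carry a bond order of 0.37 for C1-C7 and a bond order of 1.41 for C1-C9. The bonds around C5 carry a bond order of 1.27 for C5-C7 and a bond order of 1.27 for C9-C5. C1-C7 has made 61% of its change in bond order. Along the path the bonds change in one stage. The blind forecast that the transition state would be central does not hold: the saddle point is late.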